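`C[n:9]1[n:4][c:3](C2OCCO2)[o:1][c:5]1=O`

Two bonds have to be broken and none made, C3-O1 and N9-C5, in the reaction `C[n:9]1[n:4][c:3](C2OCCO2)[o:1][c:5]1=O>>C[N-:9][N+:4]#[C:3]C1OCCO1.O=[C:5]=[O:1]`. The step drawn here, read from left to right, is a loss of carbon dioxide from a 1,3,4-oxadiazol-2(3H)-one to a nitrile imine. The reactant is a five-membered ring in which O1 links C3 to C5, while N4 and N9 form the other path between those two carbons. C5 is a carbonyl carbon, bonded to O1 and N9 and carrying an exocyclic oxygen. C3 carries a dioxolane ring, attached through the carbon that stands between that ring's two oxygens. N9 carries a methyl group. Breaking C3-O1 and N9-C5 opens the ring at two places and gives C5, O1 and the exocyclic oxygen as carbon dioxide, in which C5-O1 rises to a double bond. The other product is an open chain. C3-N4, drawn as a double bond in the ring, is drawn as a triple bond in that chain, where N4 bears a formal positive charge and N9 a formal negative charge. Nothing was optimised in a solvent model: the gas-phase geometries are kept, and the energy in such a model is computed on them as they are; a barrier is counted from the reactant at its lowest located minimum; barriers are told in electronic energy, at B3LYP-D3(BJ)/def2-SVP. For this step the calculation gives a barrier of 52.1 kcal/mol in a conductor-like polarizable continuum model of acetonitrile and of 52.7 kcal/mol in the SMD (solvation model based on density) continuum model of acetonitrile; that makes a shift of +0.6 kcal/mol. Looking at all 111 counted steps of this class, eight of ten shifts lie from +0.2 kcal/mol to +0.8 kcal/mol, around a median of +0.5 kcal/mol; this step, itself counted, lies within that span. For a further step that belongs to this class, to get the barrier in the SMD model of acetonitrile, add 0.5 kcal/mol to the one in the conductor-like model of acetonitrile, plus or minus 0.3 kcal/mol (so far does the span reach from its median); such a margin leaves each model's own error aside; the margin of this class is larger than half of its median shift (0.3 kcal/mol against 0.5 kcal/mol): in eight of ten counted steps the barrier shifts the same way, by +0.2 kcal/mol at one end and +0.8 kcal/mol at the other. Taking this step as the case, 52.1 kcal/mol plus 0.5 kcal/mol is 52.6 kcal/mol; in the SMD model of acetonitrile the calculation finds 52.7 kcal/mol, a distance of 0.1 kcal/mol, inside the margin; the barrier in the conductor-like model of acetonitrile, left as it is, lies 0.6 kcal/mol from the value computed in the SMD model of acetonitrile.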